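The diene `C[C:7]([CH:4]=[CH2:6])=[CH2:2]` carries a methyl group on C7. C7 also holds the methylene end C2 and is joined through C4 to the other methylene end, C6. The aldehyde `Fc1cccc(C[CH:9]=[O:5])c1` has C9 as its carbonyl carbon, double-bonded to O5. C9 bears a hydrogen and a methylene group that links it to a fluorophenyl ring. O5 bears nothing further.

Which atoms can pair up? The two ends of the diene meet the two ends of the carbonyl group, and there are two ways for that to happen. In the pairing named para, C6-C9 forms and C2-O5 forms. Drawn out, that is `C[C:7]([CH:4]=[CH2:6])=[CH2:2].Fc1cccc(C[CH:9]=[O:5])c1>>C[C:7]1=[CH:4][CH2:6][C@H:9](Cc2cccc(F)c2)[O:5][CH2:2]1`. In the pairing named meta, C2-C9 forms and C6-O5 forms. Drawn out, that is `C[C:7]([CH:4]=[CH2:6])=[CH2:2].Fc1cccc(C[CH:9]=[O:5])c1>>C[C:7]1=[CH:4][CH2:6][O:5][C@H:9](Cc2cccc(F)c2)[CH2:2]1`. In both pairings C9-O5, C2-C7 and C4-C6 drop to single bonds and C4-C7 rises to a double bond, and the drawn product is a six-membered ring holding one oxygen. Each pairing comes in an exo and an endo form. That makes four paths from the same two molecules.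

Which of the four should have the lowest barrier? The forecaster reasoned that the methyl group on C7 would push electron density toward C2. The forecaster judged that C2 would be the most nucleophilic end of the diene and that C9 would be the electrophilic end of the aldehyde. The forecaster thought that the meta pairing would be the best matched. The para pairing would put the carbon-carbon bond on C6, the less activated end, and it would send the oxygen to C2. Both para paths should therefore lie above both meta paths. The forecaster argued that an aldehyde with no conjugating group would give the endo form no electronic help. The forecaster expected that the benzyl arm would be a burden in the endo form. Exo should then sit below endo within each pair. The expected rising order of barriers would be exo meta, endo meta, exo para, endo para.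

Unless the sentence names something else, read every energy as electronic energy at ωB97M-V/def2-TZVP on geometries from B3LYP-D3(BJ)/def2-SVP in the gas phase and every barrier as measured from the separated molecules. The blind forecast that the barriers would rise in the order the exo meta path, the endo meta path, the exo para path and the endo para path does not hold: in rising order of the barrier in electronic energy above the separated molecules at ωB97M-V/def2-TZVP//B3LYP-D3(BJ)/def2-SVP in the gas phase: the exo meta path, 24.1 kcal/mol, and the endo meta path, 24.6 kcal/mol, and the endo para path, 24.6 kcal/mol, about the same; the exo para path, 26.3 kcal/mol.

How far have the bonds come at these saddle points? By bond order is meant the Wiberg bond order in the IAO basis, by charge the IAO charge, at B3LYP-D3(BJ)/def2-SVP. The transition state is central in all four paths. In the meta pairing, the exo path has C2-C9 at 2.03 Å and C6-O5 at 2.10 Å at the transition state of the exo meta path. C2-C9 is further along than C6-O5 at the transition state of the exo meta path. The endo meta path has C2-C9 at 2.03 Å and C6-O5 at 2.07 Å at the transition state of the endo meta path. In the para pairing, the endo path has C6-C9 at 2.03 Å and C2-O5 at 2.08 Å at the transition state of the endo para path. The exo para path has C6-C9 at 2.06 Å and C2-O5 at 2.06 Å at the transition state of the exo para path.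

What charges do the reacting atoms carry? At the carbonyl group the exo meta path has a charge of 0.17 e on C9 at the transition state of the exo meta path and a charge of -0.46 e on O5. At the diene ends it has a charge of -0.30 e on C2 and a charge of -0.13 e on C6. At the carbonyl group the endo para path has a charge of 0.17 e on C9 at the transition state of the endo para path and a charge of -0.46 e on O5. At the diene ends it has a charge of -0.29 e on C6 and a charge of -0.14 e on C2.

Where does that leave exo meta and endo para, two paths from different pairings? The barrier in electronic energy above the separated molecules at ωB97M-V/def2-TZVP//B3LYP-D3(BJ)/def2-SVP in the gas phase of the endo para path and that of the exo meta path lie 0.5 kcal/mol apart, which counts as about the same. The exo meta path and the endo para path lie too close to name a winner. Across all four paths the calculation gives a range of 2.2 kcal/mol between the lowest and the highest value of the barrier in electronic energy above the separated molecules at ωB97M-V/def2-TZVP//B3LYP-D3(BJ)/def2-SVP in the gas phase in the series. The exo meta path also comes to a barrier of 17.7 kcal/mol in electronic energy above the separated molecules at B3LYP-D3(BJ)/def2-SVP in the gas phase on the exo meta path. The endo para path comes to a barrier of 16.7 kcal/mol in electronic energy above the separated molecules at B3LYP-D3(BJ)/def2-SVP in the gas phase on the endo para path.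

What remains is the energy of the finished rings. In rising order of the reaction energy in electronic energy between the separate, relaxed molecules of the two sides at ωB97M-V/def2-TZVP//B3LYP-D3(BJ)/def2-SVP in the gas phase: the endo meta path, -29.2 kcal/mol, and the exo meta path, -29.2 kcal/mol, and the endo para path, -29.1 kcal/mol, and the exo para path, -28.9 kcal/mol, about the same.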